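`C/[N+:7]([CH2-:9])=[CH:3]/[C:2](C)=O.c1coc([C:4]#[CH:5])n1`

Two bonds have to be made, C3-C4 and C9-C5, and nothing is drawn as breaking. Worth writing out once, for the oxazol-2-yl member: `C/[N+:7]([CH2-:9])=[CH:3]/[C:2](C)=O.c1coc([C:4]#[CH:5])n1>>C[N:7]1[CH2:9][CH:5]=[C:4](c2ncco2)[C@H:3]1[C:2](C)=O`.

All four members start from the same three-atom partner, `[CH2-:9]/[N+:7](C)=[CH:3]\[C:2](C)=O`. Reading along it: C9 is a methylene end with a formal minus charge, N7 carries a formal plus charge and a methyl group, and C3 is double-bonded to N7 and holds one hydrogen and an acetyl group, whose carbonyl carbon is C2. The second partner is a terminal alkyne, here `[CH:5]#[C:4]c1ncco1`, with its hydrogen on C5 and the varied group on C4.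

Now the product, `C[C:2](=O)[C@@H:3]1[C:4](c2ncco2)=[CH:5][CH2:9][N:7]1C`: a neutral five-membered ring of one nitrogen and four carbons, with one carbon-carbon double bond in it. Tracing that ring by labels gives N7, C9, C5, C4, C3 and back to N7. C4-C5 is triple in the alkyne and double in the product, and C3-N7 goes from double to single. C3-C4 closes one side and C9-C5 closes the other, all in the same step as drawn.

What differs? The other three alkynes are `[CH:5]#[C:4]c1ccncc1`, `[CH:5]#[C:4]C1OCCO1` and `[CH:5]#[C:4]CC#N`, for the 4-pyridyl, 1,3-dioxolan-2-yl and cyanomethyl members. The group always sits directly on C4, a reacting atom, and stays there in the product, right beside C3.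

Two ways of sorting the members, then. By the attached carbon: in the oxazol-2-yl and 4-pyridyl members, C4 is bonded to a doubly bonded ring carbon, while in the 1,3-dioxolan-2-yl and cyanomethyl members it is bonded to a carbon with single bonds only. By what that attached carbon carries: in the oxazol-2-yl member it stands between a ring oxygen and a ring nitrogen, and in the 1,3-dioxolan-2-yl member between two ring oxygens. In the 4-pyridyl member the ring nitrogen lies opposite it, and in the cyanomethyl member it is a methylene holding the cyano group, in an open chain.

How high is the climb to the transition state, and does either sorting show up in it? For the energies, here the level is ωB97M-V/def2-TZVP//B3LYP-D3(BJ)/def2-SVP in the gas phase, energies are told in electronic energy and a barrier is measured from the complex of the two partners, save where something else is named. Taking the pair with the doubly bonded ring carbon, the barrier in electronic energy above the complex of the two partners at ωB97M-V/def2-TZVP//B3LYP-D3(BJ)/def2-SVP in the gas phase for the oxazol-2-yl member, 10.5 kcal/mol, and that for the 4-pyridyl member, 11.1 kcal/mol, are about the same. For the other pair, the barrier in electronic energy above the complex of the two partners at ωB97M-V/def2-TZVP//B3LYP-D3(BJ)/def2-SVP in the gas phase for the 1,3-dioxolan-2-yl member, 9.9 kcal/mol, and that for the cyanomethyl member, 10.2 kcal/mol, are about the same. Across the four members the calculation has a range of 1.2 kcal/mol between the lowest and the highest value of the barrier in electronic energy above the complex of the two partners at ωB97M-V/def2-TZVP//B3LYP-D3(BJ)/def2-SVP in the gas phase in the series. Beside that stands a range of 0.7 kcal/mol between the lowest and the highest value of the barrier in electronic energy above the complex of the two partners at B3LYP-D3(BJ)/def2-SVP in the gas phase in the series.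

Does the reaction energy change from member to member along with the barrier? In rising order of the reaction energy in electronic energy between the minima at the two ends of the path at ωB97M-V/def2-TZVP//B3LYP-D3(BJ)/def2-SVP in the gas phase: the oxazol-2-yl member, -67.1 kcal/mol, and the cyanomethyl member, -66.9 kcal/mol, about the same; the 1,3-dioxolan-2-yl member, -65.3 kcal/mol; the 4-pyridyl member, -59.7 kcal/mol.

Next, the geometry of the saddle point and the progress of the two new bonds. For that progress, bond orders are Wiberg bond orders in the IAO basis, at B3LYP-D3(BJ)/def2-SVP. Start with the bond to the carbon bearing the acetyl group: In rising order of the length of C3-C4 at the transition state: the 1,3-dioxolan-2-yl member, 2.54 Å, and the cyanomethyl member, 2.55 Å, about the same; the oxazol-2-yl member, 2.72 Å; the 4-pyridyl member, 2.80 Å. Then the bond to the methylene end: In rising order of the length of C9-C5 at the transition state: the 4-pyridyl member, 2.20 Å, and the oxazol-2-yl member, 2.20 Å, about the same; the cyanomethyl member, 2.28 Å; the 1,3-dioxolan-2-yl member, 2.33 Å.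

Which of the two new bonds has come further in the oxazol-2-yl member? C3-C4 stands at 13% of its change in bond order at the transition state of the oxazol-2-yl member, and C9-C5 stands at 31% of its change in bond order. At the transition state of the oxazol-2-yl member, C9-C5 is further along than C3-C4.

And in the 4-pyridyl member? C3-C4 stands at 12% of its change in bond order at the transition state of the 4-pyridyl member, and C9-C5 stands at 31% of its change in bond order. At the transition state of the 4-pyridyl member, C9-C5 is further along than C3-C4.

What do the bond orders give for the remaining two? C3-C4 stands at 17% of its change in bond order at the transition state of the 1,3-dioxolan-2-yl member, and C9-C5 stands at 26% of its change in bond order. Likewise, C3-C4 stands at 18% of its change in bond order at the transition state of the cyanomethyl member, and C9-C5 stands at 28% of its change in bond order.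

Where on the path do these saddle points lie? The transition state is early in all four members.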